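`C=[CH:6]C.C[C:2](=O)[N:1](O)O`

I start with what is drawn. C6 is the middle carbon of `C=[CH:6]C`: it carries H6, a methyl group and a double bond to a methylene end. C2 is the carbonyl carbon of `C[C:2](=O)[N:1](O)O`: it carries a methyl group, the carbonyl oxygen and N1. N1 carries two hydroxyl groups. Now the products. In `C=[C:6](C)[C:2](C)=O`, C2 is attached to C6, and the methyl group and the carbonyl oxygen are still on C2. In `O[NH:1]O`, the former H6 sits on N1, beside the two hydroxyl groups.

I write down the changes. C6-H6 breaks. N1-C2 breaks. C2-C6 forms. N1-H6 forms. That makes two bonds broken and two formed, all in the same step. At the saddle point the reacting atoms form a ring of four atoms: C2, C6, H6 and N1.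

Next, the geometries. I take the saddle point and the minima on both sides as optimised at B3LYP-D3(BJ)/def2-SVP. Every other level I use is a single point on those geometries. Two questions stand open. How high is this saddle point? How far does the number differ from level to level? I fix the convention now. Barriers are counted from the separated molecules; unless something else is named they are given in electronic energy, in the gas phase, at B3LYP-D3(BJ)/def2-SVP.

I begin at the geometry's own level. The calculation gives a barrier in electronic energy above the separated molecules at B3LYP-D3(BJ)/def2-SVP in the gas phase that comes to 56.0 kcal/mol. The step as a whole carries a reaction energy in electronic energy between the separate, relaxed molecules of the two sides at B3LYP-D3(BJ)/def2-SVP in the gas phase that comes to 4.8 kcal/mol.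

Next on my list is B3LYP/def2-SVP, whose name differs from my starting level in one part. Here the calculation has a barrier in electronic energy above the separated molecules at B3LYP/def2-SVP//B3LYP-D3(BJ)/def2-SVP in the gas phase that comes to 63.0 kcal/mol. For the step as a whole I get a reaction energy in electronic energy between the separate, relaxed molecules of the two sides at B3LYP/def2-SVP//B3LYP-D3(BJ)/def2-SVP in the gas phase that comes to 5.8 kcal/mol. I note the shift. Going from B3LYP-D3(BJ)/def2-SVP to B3LYP/def2-SVP//B3LYP-D3(BJ)/def2-SVP, in electronic energy in the gas phase, raises the barrier, counted from the separated molecules, by 7.1 kcal/mol.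

Now I take M06-2X/def2-TZVP. The basis set in this name is another one. This single point yields a barrier in electronic energy above the separated molecules at M06-2X/def2-TZVP//B3LYP-D3(BJ)/def2-SVP in the gas phase that comes to 62.4 kcal/mol. For the step as a whole I now have a reaction energy in electronic energy between the separate, relaxed molecules of the two sides at M06-2X/def2-TZVP//B3LYP-D3(BJ)/def2-SVP in the gas phase that comes to 2.9 kcal/mol. I note this shift too. Going from B3LYP-D3(BJ)/def2-SVP to M06-2X/def2-TZVP//B3LYP-D3(BJ)/def2-SVP, in electronic energy in the gas phase, raises the barrier, counted from the separated molecules, by 6.5 kcal/mol.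

One name remains on my list, with that same basis set in it. The computed result is a barrier in electronic energy above the separated molecules at ωB97M-V/def2-TZVP//B3LYP-D3(BJ)/def2-SVP in the gas phase that comes to 62.8 kcal/mol. The step as a whole comes with a reaction energy in electronic energy between the separate, relaxed molecules of the two sides at ωB97M-V/def2-TZVP//B3LYP-D3(BJ)/def2-SVP in the gas phase that comes to 2.5 kcal/mol. I close my list with the shift. Going from B3LYP-D3(BJ)/def2-SVP to ωB97M-V/def2-TZVP//B3LYP-D3(BJ)/def2-SVP, in electronic energy in the gas phase, raises the barrier, counted from the separated molecules, by 6.8 kcal/mol.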